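`c1ccc([N+:5](=[CH2:6])[O-:4])cc1.O=C[CH:3]=[CH2:2]>>O=C[C@@H:3]1[CH2:6][N:5](c2ccccc2)[O:4][CH2:2]1`

`c1ccc([N+:5](=[CH2:6])[O-:4])cc1.FC(F)(F)[CH:3]=[CH2:2]>>FC(F)(F)[C@@H:3]1[CH2:6][N:5](c2ccccc2)[O:4][CH2:2]1`

The two reactions shown share their class: either one, taken from left to right as drawn, is a 1,3-dipolar cycloaddition of a nitrone to an alkene.

Both reactions start from the same nitrone, `c1ccc([N+:5](=[CH2:6])[O-:4])cc1`: a phenyl ring on N5, the positive charge on N5, the negative charge on O4, and a double bond from N5 to the methylene carbon C6. Both alkenes end in a methylene carbon, C2, double-bonded to C3. On the left-hand side of the formyl member, the nitrone stands with `O=C[CH:3]=[CH2:2]`; on the left-hand side of the trifluoromethyl member, it stands with `FC(F)(F)[CH:3]=[CH2:2]`. Each right-hand side is a single molecule: `O=C[C@H:3]1[CH2:2][O:4][N:5](c2ccccc2)[CH2:6]1` for the formyl member and `FC(F)(F)[C@H:3]1[CH2:2][O:4][N:5](c2ccccc2)[CH2:6]1` for the trifluoromethyl member. Its five-membered ring runs from N5 to O4, C2, C3, C6 and back to N5.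

In both members, the right-hand side has two bonds that the left-hand side lacks: C6-C3 and O4-C2. C6-N5 drops to a single bond, C3-C2 drops to a single bond, and the formal charges on N5 and O4 are gone.

The one group changed from member to member sits on C3: a formyl group in the formyl member, a trifluoromethyl group in the trifluoromethyl member. On the left-hand side, C3 is one end of the alkene double bond; on the right-hand side, it is the ring carbon bonded to C2 and C6. On both sides, the group is attached directly to an atom whose bonds change.

Which member has the lower, that is the more negative, reaction energy is said only for differences above 1.0 kcal/mol; both reaction energies are defined alike: the difference between the separate, relaxed molecules of the two sides, with the left-hand side subtracted; reactants and products keep the structures optimised at B3LYP-D3(BJ)/def2-SVP, at whichever level their energy is computed; the four reaction energies are electronic energies, computed for the gas phase.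

Taken at B3LYP-D3(BJ)/def2-SVP, the reaction energy is -32.6 kcal/mol in the formyl member's case and -38.9 kcal/mol in the trifluoromethyl member's; the difference comes to 6.3 kcal/mol, and the lower value belongs to the trifluoromethyl member.

At ωB97M-V/def2-TZVP, -35.9 kcal/mol is computed as the reaction energy of the formyl member, -40.7 kcal/mol as that of the trifluoromethyl member; the difference comes to 4.8 kcal/mol, and the lower value belongs to the trifluoromethyl member.

The difference, the trifluoromethyl member's reaction energy less the formyl member's, is what a formal exchange would cost or give: the trifluoromethyl member's reaction forwards together with the formyl member's backwards.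

The step from B3LYP-D3(BJ)/def2-SVP to ωB97M-V/def2-TZVP changes the reaction energy of the formyl member by -3.3 kcal/mol and that of the trifluoromethyl member by -1.8 kcal/mol; with its sign, the difference is -6.3 kcal/mol before and -4.8 kcal/mol after the change, 1.5 kcal/mol apart.

For 278 pairs from 342 reactions of the class, the median shift of a reaction energy is 3.6 kcal/mol in size, the median change of a difference 0.8 kcal/mol; eight in ten differences change by 1.7 kcal/mol or less; a lower member is named at B3LYP-D3(BJ)/def2-SVP in 191 pairs; at ωB97M-V/def2-TZVP that member stays lower in 161, gives way in 1, and the call is too close in 29; this pair is part of that count.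

If a further pair from the class is to be judged, take the difference at ωB97M-V/def2-TZVP to be its value at B3LYP-D3(BJ)/def2-SVP: within 1.7 kcal/mol of that value eight times out of ten; of the 191 ranked pairs the ranking survives in 161; single reaction energies are shifted at least twice as much, 3.6 kcal/mol against 0.8 kcal/mol in the median; agreement between the two settings is counted; the accuracy of either level is a separate matter.

In this pair the difference changes by 1.5 kcal/mol, within the rule's 1.7 kcal/mol; at B3LYP-D3(BJ)/def2-SVP as at ωB97M-V/def2-TZVP, the lower reaction energy belongs to the trifluoromethyl member.

How often such an estimate holds was counted on some computed cases of the class; for further cases it may hold less often.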